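Start from the drawing, cyclobutyl member: `[CH3:7][OH:6].FC(F)[C:5](C1CCC1)=[O:4]>>[CH2:7]=[O:6].FC(F)[C@H:5](C1CCC1)[OH:4]`. The hydrogen donor is methanol, `[CH3:7][OH:6]`, and the acceptor is the ketone `[O:4]=[C:5](C(F)F)C1CCC1`. C5 is the ketone carbon, and it carries a difluoromethyl group and a cyclobutyl ring, joined through a saturated ring carbon. The other member is `[O:4]=[C:5](c1ccccn1)C(F)F`: the same difluoromethyl group on C5, but a 2-pyridyl ring, joined through the ring carbon next to the ring nitrogen. Methanol is the partner in both. The one change therefore sits directly on C5, an atom that gains a bond. Two bonds form, H7-C5 and H6-O4, and two break, H7-C7 and O6-H6. C7-O6 rises to a double bond and C5-O4 drops to a single bond, leaving `C=O` and the alcohol.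

From the structures the forecaster reasoned that C5 would receive a hydride-like hydrogen and that O4 would be protonated. The 2-pyridyl ring should withdraw electrons and spread the developing negative charge into the ring. The forecaster thought the cyclobutyl ring would donate weakly and offer no such stabilization. The forecaster expected the 2-pyridyl member to have the lower barrier and guessed how wide the gap would be.

Energies are given in electronic energy at ωB97M-V/def2-TZVP//B3LYP-D3(BJ)/def2-SVP in the gas phase, unless something else is named, and a barrier is counted from the separated molecules. On the ordering of the two barriers, the blind forecast that the 2-pyridyl member would have the lower barrier does not hold: the barrier in electronic energy above the separated molecules at ωB97M-V/def2-TZVP//B3LYP-D3(BJ)/def2-SVP in the gas phase for the cyclobutyl member, 28.8 kcal/mol, is lower than that for the 2-pyridyl member, 30.2 kcal/mol. As for the size of the gap, the blind forecast of 4.0 kcal/mol for the gap by which the 2-pyridyl member would lie below the other, both barriers taken in electronic energy above the separated molecules at ωB97M-V/def2-TZVP//B3LYP-D3(BJ)/def2-SVP in the gas phase, came out 5.4 kcal/mol too large. With the group on C5 changed, the barrier in electronic energy above the separated molecules at ωB97M-V/def2-TZVP//B3LYP-D3(BJ)/def2-SVP in the gas phase of the cyclobutyl member lies 1.4 kcal/mol below that of the 2-pyridyl member.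

Now the two transition states. Bond orders are Wiberg bond orders in the IAO basis and charges are IAO charges, at B3LYP-D3(BJ)/def2-SVP. The group stands on C5. The bonds to ask about are H7-C5, then H6-O4 on the neighbouring oxygen, then H7-C7 and O6-H6 on methanol. In the optimised structures, the two members are about the same in the H7-C5 distance, the H6-O4 distance, the H7-C7 distance, the O6-H6 distance, the charge on H7, the charge on C7, the charge on O6, the charge on H6 and the charge on O4, all at the transition state. On C5 itself the calculation has 0.23 e on C5 at the transition state of the cyclobutyl member, beside 0.21 e on C5 at the transition state of the 2-pyridyl member.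

How evenly do the four bonds change? At the transition state of the cyclobutyl member, H7-C5, H6-O4, H7-C7 and O6-H6 are about equally far along, and H7-C5, H6-O4, H7-C7 and O6-H6 are about equally far along at the transition state of the 2-pyridyl member. Along the path, the transition state is central in both members.

Where does the step end? At the products, the reaction energy in electronic energy between the separate, relaxed molecules of the two sides at ωB97M-V/def2-TZVP//B3LYP-D3(BJ)/def2-SVP in the gas phase for the cyclobutyl member, 1.4 kcal/mol, is higher than that for the 2-pyridyl member, -1.2 kcal/mol. For a second look at the barriers, the barrier in electronic energy above the separated molecules at B3LYP-D3(BJ)/def2-SVP in the gas phase for the 2-pyridyl member, 21.1 kcal/mol, is higher than that for the cyclobutyl member, 19.3 kcal/mol.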